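`C[Si](C)(C)[N:7]=[N+:5]=[N-:3].CO[CH:9]=[CH2:4]>>CO[C@@H:9]1[N:7]([Si](C)(C)C)[N:5]=[N:3][CH2:4]1`

`FC(F)(F)c1ccc([N:7]=[N+:5]=[N-:3])cc1.CO[CH:9]=[CH2:4]>>CO[C@@H:9]1[N:7](c2ccc(C(F)(F)F)cc2)[N:5]=[N:3][CH2:4]1`

Each of the two reactions drawn here, read from left to right, is a 1,3-dipolar cycloaddition of an azide to an alkene.

One group separates the two drawings: the substituent on N7 of the azide. In the trimethylsilyl member, N7 carries a silicon atom bearing three methyl groups. In the 4-(trifluoromethyl)phenyl member, N7 carries a benzene ring with a trifluoromethyl group para to N7. Each azide is a chain of three nitrogens, N7, N5 and N3, drawn with a positive formal charge on N5 and a negative one on N3. The partner is the same molecule in both members: methyl vinyl ether, with a methoxy group on C9 and with C4 as the methylene end of the double bond C9-C4.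

Two bonds form in both reactions: N7-C9 and N3-C4. None is drawn as breaking. C9-C4 drops to a single bond, and N7-N5 drops to a single bond. The changed group therefore stands directly on a reacting atom, N7, which takes on a new bond to C9. Each product is a triazoline, a ring of five atoms running N7, N5, N3, C4, C9. In that ring, N5 and N3 are joined by a double bond, C4 is a methylene, C9 holds the methoxy group, and N7 keeps its substituent: the silicon group in one product, the substituted benzene ring in the other.

Two barriers that lie 1.0 kcal/mol or less apart count as too close to call; the geometries come from B3LYP-D3(BJ)/def2-SVP for both kinds of energy, the harmonic frequencies from the same level; every barrier below is computed at B3LYP-D3(BJ)/def2-SVP in the gas phase; a barrier means, for both members, the height above the separated molecules; to get the zero-point-corrected energy, the harmonic vibrations' zero-point energy is added to the electronic energy.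

The trimethylsilyl member comes to a barrier of 17.1 kcal/mol in electronic energy, the 4-(trifluoromethyl)phenyl member to one of 11.8 kcal/mol; the gap is 5.3 kcal/mol, and the lower barrier is the 4-(trifluoromethyl)phenyl member's.

The trimethylsilyl member's barrier stands at 18.1 kcal/mol and the 4-(trifluoromethyl)phenyl member's at 12.6 kcal/mol in the zero-point-corrected energy; the 4-(trifluoromethyl)phenyl member's is the lower by 5.5 kcal/mol.

The change from electronic energy to the zero-point-corrected energy moves the trimethylsilyl member's barrier by +1.0 kcal/mol and the 4-(trifluoromethyl)phenyl member's by +0.8 kcal/mol; the gap, the 4-(trifluoromethyl)phenyl member's barrier less the trimethylsilyl member's, goes from -5.3 kcal/mol to -5.5 kcal/mol: a move of 0.2 kcal/mol.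

Across 837 counted pairs of 758 reactions in this class, a barrier's move has a median size of 1.2 kcal/mol, a gap's move one of 0.1 kcal/mol, and eight of ten gaps move by no more than 0.2 kcal/mol; of the 487 pairs whose gap is called in electronic energy, the order in the zero-point-corrected energy is the same in 466, the reverse in none and too close to call in 21; the class's count takes in this pair too.

As for a further pair of this class, carry the gap over from electronic energy to the zero-point-corrected energy unchanged and allow 0.2 kcal/mol, which covers eight cases of ten; against a gap's 0.1 kcal/mol, a barrier's own median move is 1.2 kcal/mol: twice as much or more; these numbers leave aside how near the harmonic treatment comes to the truth.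

This pair's gap moves by 0.2 kcal/mol, within the allowance of 0.2 kcal/mol; the 4-(trifluoromethyl)phenyl member has the lower barrier in electronic energy and in the zero-point-corrected energy alike: the order holds.

How often such an estimate holds was counted on some computed cases of the class; for further cases it may hold less often.

Outside that comparison, on the same geometries, the more reliable ωB97M-V/def2-TZVP gives electronic barriers of 23.6 kcal/mol for the trimethylsilyl member and 18.8 kcal/mol for the 4-(trifluoromethyl)phenyl member.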